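Which bonds are made and broken in `CS[C:1](=[S:2])[O:4][C@@H:3]1C(=O)CCC[CH2:6]1>>CS[C:1]([SH:2])=[O:4].O=C1CCC[CH:6]=[CH:3]1`, and what sits at the reacting atoms? As drawn, from left to right, this step is a Chugaev elimination.

H6-S2 forms, H6-C6 breaks and C3-O4 breaks. In the same step O4-C1 rises to a double bond, C1-S2 drops to a single bond, and C6-C3 rises to a double bond.

The reactant, `CS[C:1](=[S:2])[O:4][C@H:3]1[CH2:6]CCCC1=O`, is one molecule built on a six-membered carbon ring that holds a ketone group. C3 is the ring carbon bonded to the ketone carbon. It bears one hydrogen and O4, and it is drawn with a defined configuration. C6 is the ring carbon on the other side of C3, a methylene carbon with two hydrogens, and one of these is H6. Its remaining ring neighbour is another methylene carbon. O4 links C3 to C1, which carries three groups: O4, S2 by a double bond, and a second sulfur that bears a methyl group. That second sulfur stands on neither side of any bond that changes, and it stays on C1. S2 is bonded to C1 alone in the reactant.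

The reacting atoms are S2, C1, O4 and C3 in an unbranched chain, then C6 with H6 on it. At the saddle point the reacting atoms form a ring of six atoms, closed by H6 between C6 and S2.

Two molecules stand on the right. In `CS[C:1](=[O:4])[SH:2]` the new features are the bond from S2 to H6 and the carbon-oxygen double bond at C1, with the methyl-bearing sulfur still in place. In `O=C1[CH:3]=[CH:6]CCC1` the six-membered ring and the ketone remain, and the new feature is the double bond between C3 and C6, each of which now bears one hydrogen.

Counted from the reactant at its lowest located minimum; in this class one molecule passes through the saddle point; all at B3LYP-D3(BJ)/def2-SVP, geometries and harmonic frequencies too, as an ideal gas at 298.15 K and 1 atm. Added here are the changes in zero-point energy and thermal enthalpy and the entropy term, which is minus the temperature times the change in entropy. In electronic energy 37.7 kcal/mol, in free energy 32.9 kcal/mol: this reaction's correction comes to -4.8 kcal/mol. By itself the entropy term is -0.8 kcal/mol: on one molecule's way to the saddle point, translation and nearly all rotation stay as they were. Over 109 counted reactions of the class: a median of -4.8 kcal/mol, -5.9 kcal/mol to -3.2 kcal/mol for four in five; here it lies inside that range. For a further reaction of the class: its electronic barrier less 4.8 kcal/mol, margin 1.6 kcal/mol: enough in at least four of five counted reactions. Here: 37.7 kcal/mol less 4.8 kcal/mol leaves 32.9 kcal/mol, against 32.9 kcal/mol computed: 0.0 kcal/mol apart, inside the margin.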